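In `O=[C:3]([CH:4]=[N+:6]=[N-:2])[CH2:1]Cc1ccc(F)cc1>>[N:2]#[N:6].O=[C:3]=[CH:4][CH2:1]Cc1ccc(F)cc1`, C1-C4 has to be made, and C1-C3 and C4-N6 have to be broken.

The step drawn here, read from left to right, is a Wolff rearrangement.

What is the molecule on the left? It is a diazo ketone. C3 is its carbonyl carbon. C4 is a carbon with one hydrogen, and it carries the diazo group, in which N6 has the formal positive charge and the terminal N2 the formal negative charge. C1 is a methylene carbon, and a second methylene links it to a benzene ring with fluorine in the para position.

What stands on the right? There are two molecules, with no formal charge on any atom of either. One is dinitrogen, built from N2 and N6 alone. The other is a ketene, in which the oxygen, C3 and C4 form a chain of two double bonds, and C4 carries the fluorophenyl-ended chain through C1.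

What has changed at the reacting atoms? C4 holds C1 on the right where it holds N6 on the left. C3 has lost C1. C3-C4 rises to a double bond. N6-N2, drawn double on the left, is drawn triple on the right.

Throughout this class one molecule becomes two; each reaction energy is the difference between the separate, relaxed molecules of the two sides: what the product side has, less what the reactant side has; everything here is at B3LYP-D3(BJ)/def2-SVP in the gas phase, the geometries and harmonic frequencies too.

The correction of this step is -2.9 kcal/mol: its reaction energy is -20.7 kcal/mol in electronic energy and -23.6 kcal/mol with zero-point energy.

Every vibration keeps some energy even at absolute zero, its zero-point energy; where one molecule splits, some of its vibrations turn into translation and rotation of the two parts, which takes from the product side's zero-point energy.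

Whatever the class, over 8,144 computed steps in which one molecule becomes two, the largest with 24 non-hydrogen atoms, the middle one of the corrections is -3.8 kcal/mol; four in five stay between -5.0 kcal/mol and -2.4 kcal/mol; so a step of no known class is estimated by its electronic reaction energy less 3.8 kcal/mol, with 1.4 kcal/mol as the margin.

Within the class, over 110 counted steps, the correction has its median at -2.9 kcal/mol; -3.0 kcal/mol to -2.7 kcal/mol holds four of five; this step lies inside that range.

For a further step of the class: take 2.9 kcal/mol off its electronic reaction energy to obtain the one with zero-point energy; margin 0.2 kcal/mol, as far as that range reaches from the median; the two margins come from how far the corrections scatter; the error of the level itself is in neither.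

This step by the coarser rule: -24.5 kcal/mol, against -23.6 kcal/mol from the calculation, a gap of 0.9 kcal/mol, inside that rule's margin of 1.4 kcal/mol.

With the class's median, -20.7 kcal/mol less 2.9 kcal/mol, the estimate for this step, -23.6 kcal/mol, meets the computed value to the tenth; the nearer estimate is the class's. B3LYP-D3(BJ)/def2-SVP puts this step's electronic reaction energy too high: on the same geometries ωB97M-V/def2-TZVP gives -31.8 kcal/mol.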